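Which bonds have to be made and broken in `Cl[C:5](=[CH2:2])[CH:8]=[O:3].C1CO[CH:1]=[CH:9]C1>>Cl[C:5]1=[CH:8][O:3][C@@H:9]2CCCO[C@@H:1]2[CH2:2]1`, and what does the barrier of this step come to? As drawn, from left to right, this step is a hetero-Diels-Alder reaction of a heterodiene with an alkene.

Two bonds have to be made: C2-C1, a new carbon-carbon bond, and O3-C9, a new carbon-oxygen bond. Three bonds are drawn double in the reactants: C2-C5 drops to a single bond, C8-O3 drops to a single bond, and C1-C9 drops to a single bond. C5-C8, drawn single in the reactants, rises to a double bond. Every other bond stays as drawn.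

The first molecule, `[CH2:2]=[C:5](Cl)[CH:8]=[O:3]`, is an open chain. Its heterodiene runs O3, C8, C5, C2, with a double bond at each end and a single bond between them. C8 is the aldehyde carbon and carries one hydrogen, C5 carries the chlorine, and C2 is a methylene end with two hydrogens. The second molecule, `[CH:9]1=[CH:1]OCCC1`, is a ring of six atoms, five carbons and one oxygen, and C1 and C9 are its two alkene carbons. Each carries one hydrogen. C1 is joined to the ring oxygen, and C9 to a chain of three methylene groups that runs round to that oxygen.

The product, `Cl[C:5]1=[CH:8][O:3][C@@H:9]2CCCO[C@@H:1]2[CH2:2]1`, holds a new ring of six atoms, C2, C5, C8, O3, C9 and C1, which shares C1 and C9 with the old ring. C5 keeps the chlorine, C2 is now a ring methylene group between C5 and C1, and C9 now bears O3.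

Electronic energies in the gas phase, barriers from the separated molecules; both levels on geometries from B3LYP-D3(BJ)/def2-SVP. 28.1 kcal/mol at M06-2X/def2-TZVP, 28.4 kcal/mol at ωB97M-V/def2-TZVP: this step's barrier moves by +0.3 kcal/mol between the two. Its class, 153 steps computed alike, has a median of +0.4 kcal/mol for that change, with eight of ten from 0.0 kcal/mol to +0.8 kcal/mol: this step lies inside that span. Between M06-2X/def2-TZVP and ωB97M-V/def2-TZVP the class's median move is small, +0.4 kcal/mol: on a next step of this class computed alike it is the allowance that counts: 0.4 kcal/mol around the barrier at M06-2X/def2-TZVP with the median added, as in eight of ten or more of these steps. For this step the sum is 28.5 kcal/mol and the barrier at ωB97M-V/def2-TZVP 28.4 kcal/mol: 0.1 kcal/mol apart, within the allowance; taken as it is, the barrier at M06-2X/def2-TZVP misses that at ωB97M-V/def2-TZVP by 0.3 kcal/mol; this step is one of the 153 steps counted.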